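Both paths start from the same two molecules: `O=[N+]([O-])c1ccc(/[CH:4]=[S+:2]/[O-:9])cc1` and `FC(F)(F)[C:3]#[CH:1]`. In the first, an aryl ring with a nitro group carries the chain C4, S2, O9, with a double bond from C4 to S2 and a single bond from S2 to O9. In the second, a triple bond joins C1, which carries the hydrogen, to C3, which carries the trifluoromethyl group. Whichever way the two meet, the ends of the chain, C4 and O9, each pick up one carbon of the triple bond, and S2 stays between them. Two new bonds form, C4-S2 drops to a single bond, and C3-C1 drops to a double bond. Each product is a five-membered ring of C4, S2, O9, C1 and C3, with the aryl group still on C4.

The fork is a question of pairing. On the substituted carbon at carbon path, `O=[N+]([O-])c1ccc(/[CH:4]=[S+:2]/[O-:9])cc1.FC(F)(F)[C:3]#[CH:1]>>O=[N+]([O-])c1ccc([C@@H:4]2[S:2][O:9][CH:1]=[C:3]2C(F)(F)F)cc1`, C4-C3 forms and O9-C1 forms. The carbon with the trifluoromethyl group ends up bonded to C4, and the carbon with the hydrogen ends up on oxygen. On the substituted carbon at oxygen path, `O=[N+]([O-])c1ccc(/[CH:4]=[S+:2]/[O-:9])cc1.FC(F)(F)[C:3]#[CH:1]>>O=[N+]([O-])c1ccc([C@H:4]2[S:2][O:9][C:3](C(F)(F)F)=[CH:1]2)cc1`, the partners swap: C4-C1 forms and O9-C3 forms. Each path makes one carbon-carbon bond and one carbon-oxygen bond, so a chemist drawing the two products has only the position of one group to tell them apart. What do the two transition states look like? How high is each barrier? What happens at the two triple-bond carbons? Which ring ends up with the lower energy?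

Take the transition states. In both, the reacting atoms form a ring of five atoms: C4, S2, O9 and the two carbons of the triple bond. For what comes next, the charges are IAO charges and the bond orders are of Wiberg's kind, in the IAO basis, at B3LYP-D3(BJ)/def2-SVP. Judged on those terms, the transition state is early in both paths. As for the two new bonds, at the transition state of the substituted carbon at carbon path, O9-C1 and C4-C3 are about equally far along.

Now the height of each path. Energies need a convention, and energies are given in electronic energy at ωB97M-V/def2-TZVP//B3LYP-D3(BJ)/def2-SVP in the gas phase, unless something else is named, and a barrier is counted from the separated molecules. In the calculation, from the substituted carbon at oxygen path to the substituted carbon at carbon path the barrier in electronic energy above the separated molecules at ωB97M-V/def2-TZVP//B3LYP-D3(BJ)/def2-SVP in the gas phase goes down by 2.7 kcal/mol, from 17.7 kcal/mol to 15.0 kcal/mol. On those two barriers, the substituted carbon at carbon path is favoured over the substituted carbon at oxygen path, of the paths computed.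

What separates the two transition states? Start with what they share: the two paths are about the same in the mean share of their change in bond order that the two forming bonds have made, the charge on C4, the charge on O9 and the synchronicity, all at the transition state. The two triple-bond carbons are the atoms that trade partners between the paths, and they are the place to look next. With C3 meeting C4 and C1 meeting O9, the calculation has a charge of -0.16 e on C3 at the transition state of the substituted carbon at carbon path and a charge of -0.06 e on C1. With C1 meeting C4 and C3 meeting O9, the optimised structure carries a charge of -0.20 e on C1 at the transition state of the substituted carbon at oxygen path and a charge of -0.01 e on C3.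

How do the two rings compare once they have closed? For the reaction as a whole, the reaction energy in electronic energy between the separate, relaxed molecules of the two sides at ωB97M-V/def2-TZVP//B3LYP-D3(BJ)/def2-SVP in the gas phase on the substituted carbon at oxygen path, -56.5 kcal/mol, is higher than that on the substituted carbon at carbon path, -59.9 kcal/mol. For the method behind the optimised structures, the barrier in electronic energy above the separated molecules at B3LYP-D3(BJ)/def2-SVP in the gas phase on the substituted carbon at carbon path, 5.1 kcal/mol, is lower than that on the substituted carbon at oxygen path, 9.1 kcal/mol.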